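How much does the barrier of this step differ from one level of theory to another?

Look at the bonds that have to be made in `Clc1ccc([N:4]=[N+:1]=[N-:8])cc1.O=C[CH:7]=[CH2:9]>>O=C[C@H:7]1[N:8]=[N:1][N:4](c2ccc(Cl)cc2)[CH2:9]1`: N4-C9 forms, joining the nitrogen that carries the chlorophenyl ring to the methylene end of the alkene, and N8-C7 forms, joining the terminal nitrogen to the carbon that carries the aldehyde group. C9-C7 drops to a single bond, and N4-N1 drops to a single bond. The product holds a five-membered ring of N4, N1, N8, C7 and C9. The step drawn here, read from left to right, is a 1,3-dipolar cycloaddition of an azide to an alkene.

At the saddle point the reacting atoms form a ring of five atoms, with the aldehyde carbonyl group s-cis to the reacting C9-C7 double bond. That saddle point and the minima on both sides were optimised at B3LYP-D3(BJ)/def2-SVP, and every other level is a single point on those geometries. Three questions are open. How high is the barrier at the level of the geometry? What does each other level give for the same saddle point? And how far does each of them stand from that reference?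

Before any number, a word on the convention: what follows is electronic energy at B3LYP-D3(BJ)/def2-SVP in the gas phase, with each barrier counted from the separated molecules, wherever nothing else is named. For the level of the geometry, the calculation has a 10.8 kcal/mol barrier above the separated molecules, in electronic energy at B3LYP-D3(BJ)/def2-SVP in the gas phase.

The other levels begin with a pair that shares one basis set. One of them has a 16.2 kcal/mol barrier above the separated molecules, in electronic energy at B3LYP/6-31G(d)//B3LYP-D3(BJ)/def2-SVP in the gas phase. The other, with the dispersion term in its name, comes to a 9.8 kcal/mol barrier above the separated molecules, in electronic energy at B3LYP-D3(BJ)/6-31G(d)//B3LYP-D3(BJ)/def2-SVP in the gas phase. A further pair shares one functional across two basis sets. Its def2-SVP member is the one with a 14.4 kcal/mol barrier above the separated molecules, in electronic energy at ωB97X-D/def2-SVP//B3LYP-D3(BJ)/def2-SVP in the gas phase. Its partner has an 18.8 kcal/mol barrier above the separated molecules, in electronic energy at ωB97X-D/def2-TZVP//B3LYP-D3(BJ)/def2-SVP in the gas phase. The remaining level stands alone, with a 19.0 kcal/mol barrier above the separated molecules, in electronic energy at M06-2X/def2-TZVP//B3LYP-D3(BJ)/def2-SVP in the gas phase.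

What separates the two sides of the step at each level? The level of the geometry has a -25.5 kcal/mol reaction energy between the separate, relaxed molecules of the two sides, in electronic energy at B3LYP-D3(BJ)/def2-SVP in the gas phase. The first pair, in the same order, has a -20.9 kcal/mol reaction energy between the separate, relaxed molecules of the two sides, in electronic energy at B3LYP/6-31G(d)//B3LYP-D3(BJ)/def2-SVP in the gas phase and a -26.7 kcal/mol reaction energy between the separate, relaxed molecules of the two sides, in electronic energy at B3LYP-D3(BJ)/6-31G(d)//B3LYP-D3(BJ)/def2-SVP in the gas phase. The second pair has a -32.7 kcal/mol reaction energy between the separate, relaxed molecules of the two sides, in electronic energy at ωB97X-D/def2-SVP//B3LYP-D3(BJ)/def2-SVP in the gas phase and a -25.8 kcal/mol reaction energy between the separate, relaxed molecules of the two sides, in electronic energy at ωB97X-D/def2-TZVP//B3LYP-D3(BJ)/def2-SVP in the gas phase. The remaining level has a -25.2 kcal/mol reaction energy between the separate, relaxed molecules of the two sides, in electronic energy at M06-2X/def2-TZVP//B3LYP-D3(BJ)/def2-SVP in the gas phase.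

Now to the last question, the distance of each barrier from the reference, taken in the same order. With B3LYP-D3(BJ)/def2-SVP as the reference, B3LYP/6-31G(d)//B3LYP-D3(BJ)/def2-SVP gives a barrier, counted from the separated molecules, that is 5.4 kcal/mol higher, in electronic energy in the gas phase. For the other member of that pair, with B3LYP-D3(BJ)/def2-SVP as the reference, B3LYP-D3(BJ)/6-31G(d)//B3LYP-D3(BJ)/def2-SVP moves the barrier, counted from the separated molecules, by no more than 1.0 kcal/mol, in electronic energy in the gas phase: the two values count as about the same. Turning to the second pair, with B3LYP-D3(BJ)/def2-SVP as the reference, ωB97X-D/def2-SVP//B3LYP-D3(BJ)/def2-SVP gives a barrier, counted from the separated molecules, that is 3.6 kcal/mol higher, in electronic energy in the gas phase. For its partner, with B3LYP-D3(BJ)/def2-SVP as the reference, ωB97X-D/def2-TZVP//B3LYP-D3(BJ)/def2-SVP gives a barrier, counted from the separated molecules, that is 8.0 kcal/mol higher, in electronic energy in the gas phase. And for the level that stands alone, with B3LYP-D3(BJ)/def2-SVP as the reference, M06-2X/def2-TZVP//B3LYP-D3(BJ)/def2-SVP gives a barrier, counted from the separated molecules, that is 8.2 kcal/mol higher, in electronic energy in the gas phase.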